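Picture someone handed only the two drawings and asked what happens next. The forecaster thought at once of a cycloaddition in which the three-atom unit of one molecule adds across a ring double bond of the other. Before you follow that reasoning, get the names straight: partner A is `C=C[C:4]#[N+:6][O-:2]`, which bears O2, C4 and N6, and partner B is `O=C1[CH:3]=[CH:5]C(=O)C(F)=C1`, which bears C3 and C5. Look at the drawings yourself. In partner A a vinyl group hangs on C4, C4 is drawn with a triple bond to N6, and N6 carries a formal positive charge next to the negatively charged O2. In partner B, C3 and C5 are the two ends of the ring double bond that bears only hydrogens, each next to a carbonyl carbon, while the fluorine sits on the other ring double bond. The bonds C4-C3 and O2-C5 form, so a five-membered ring is closed and fused onto the six-membered ring, giving `C=CC1=NO[C@H]2C(=O)C(F)=CC(=O)[C@@H]12`.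

What did the forecaster make of this? The forecaster reasoned that the two carbonyl groups and the fluorine should leave the C3-C5 double bond short of electrons. It reasoned that the main interaction would run from the filled orbitals of the three-atom unit into the empty orbital of that double bond. On the lengths, the forecaster expected the carbon-carbon contact to be the tighter of the two at the saddle point, and it thought that the oxygen end would stay further out, mistaking it for the weaker nucleophile, when in a nitrile oxide such as partner A the oxygen is the more nucleophilic end. On the barrier, the forecaster argued that additions of this kind should cost little to begin with and that the lowered empty orbital would reduce the cost further. It thought that the delocalization given up in the three-atom unit would keep the barrier from vanishing. Finally, the forecaster expected a large release of energy, since two pi bonds would be traded for two sigma bonds, and it concluded that the saddle point should come early, with long forming bonds.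

Now to the calculation, starting with the geometry. How close has C4 come to C3? The optimised saddle point has C4-C3 measuring 2.13 Å at the transition state, set against C4-C3 measuring 1.53 Å at the product end of the path. The blind forecast of 2.20 Å for C4-C3 at the transition state was 0.07 Å too long, which counts as a hit. And the oxygen end? There you find O2-C5 measuring 2.26 Å, and in the finished ring O2-C5 measuring 1.46 Å at the product end of the path. For this second contact, the blind forecast of 2.45 Å for O2-C5 at the transition state was 0.19 Å too long.

Lengths are one way to see a bond; bond orders are another. A word on conventions: charges are IAO charges and bond orders are Wiberg bond orders in the IAO basis, at B3LYP-D3(BJ)/def2-SVP. At the carbon end, C4-C3 stands at 35% of its change in bond order at the transition state, and at the oxygen end, O2-C5 stands at 26% of its change in bond order. The five reacting atoms form a ring at the saddle point, and the calculation assigns it a synchronicity of 0.85 at the transition state. Does any charge pass between the molecules? It does: partner A has given up 0.08 e of charge at the transition state. The frontier orbitals can be set beside this, because the gap from the HOMO of partner A to the LUMO of partner B at B3LYP-D3(BJ)/def2-SVP, 2.9 eV, is smaller than the gap from the HOMO of partner B to the LUMO of partner A at B3LYP-D3(BJ)/def2-SVP, 6.2 eV. As for the form of the path, the path runs in one stage. Averaged over both contacts, the two forming bonds have made 30% of their change in bond order on average at the transition state. Where on the path does that place the saddle point? The blind forecast that the transition state would be early holds: the transition state is early.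

That leaves the energies, and you need the convention before any of them: energies are given in electronic energy at ωB97M-V/def2-TZVP//B3LYP-D3(BJ)/def2-SVP in the gas phase, unless something else is named, and a barrier is counted from the separated molecules. What does the whole step yield? From reactants to product the computed result is a reaction energy of -42.4 kcal/mol in electronic energy between the separate, relaxed molecules of the two sides at ωB97M-V/def2-TZVP//B3LYP-D3(BJ)/def2-SVP in the gas phase. How high is the climb? At the geometry's own functional you get a barrier of 3.7 kcal/mol in electronic energy above the separated molecules at B3LYP-D3(BJ)/def2-SVP in the gas phase. A continuum solvent can be tried as well: going from the gas phase to the SMD (solvation model based on density) continuum model of acetonitrile at B3LYP-D3(BJ)/def2-SVP, in electronic energy, raises the barrier, counted from the separated molecules, by 2.3 kcal/mol. The reference treatment yields a barrier of 8.7 kcal/mol in electronic energy above the separated molecules at ωB97M-V/def2-TZVP//B3LYP-D3(BJ)/def2-SVP in the gas phase. Against that number, the blind forecast of 10.5 kcal/mol for the barrier in electronic energy above the separated molecules at ωB97M-V/def2-TZVP//B3LYP-D3(BJ)/def2-SVP in the gas phase was 1.8 kcal/mol too high, which counts as a hit.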